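`C/[CH:4]=[C:5](\N)[C:6](C)(C)[OH:7]`

A methyl group and one hydrogen sit on C4, an amino group on C5, and two methyl groups and a hydroxyl group on C6 in the step `C/[CH:4]=[C:5](\N)[C:6](C)(C)[OH:7]>>C[CH:4]([OH:7])[C:5](N)=[C:6](C)C`. The steps of one class all share one pattern of changing bonds between the same elements; in this step a carbon-oxygen bond forms, a carbon-oxygen bond breaks, a carbon-carbon single bond becomes a double bond and a carbon-carbon double bond becomes a single bond; the members are steps that start from one molecule, taken from two public data sets and computed anew. Of a structure only the changing bonds, and which of them have an atom in common, decide on membership; 10 non-hydrogen atoms is the largest member's size. The reactant is one open-chain molecule of eight non-hydrogen atoms with no formal charge. C6 bears no hydrogen and is the carbon of a tertiary alcohol; C5, with its amino group on a double bond, is the enamine carbon. The chain from O7 runs through C6 and C5 to C4, and the oxygen has to leave one end of that three-carbon stretch for the other. Four bonds change in this one step: C4-O7 forms, C6-O7 breaks, C5-C4 drops to a single bond and C6-C5 rises to a double bond. At the saddle point, C4, C5, C6 and O7 make up a ring of four atoms. What is new in the product, `C[C:6](C)=[C:5](N)[CH:4](C)[OH:7]`, is a hydroxyl group on C4, which also bears the methyl group and one hydrogen, and a double bond between C5 and C6, with C6 now bearing just its two methyl groups. Barriers from the minimum at the reactant end of the path, in electronic energy, in the gas phase, on geometries optimised at B3LYP-D3(BJ)/def2-SVP. This step's barrier is 75.1 kcal/mol at M06-2X/def2-TZVP and 70.4 kcal/mol at ωB97M-V/def2-TZVP: it moves by -4.7 kcal/mol. Eight of ten of the 302 steps of its class computed alike show a move between -4.7 kcal/mol and -2.9 kcal/mol, with a median of -3.6 kcal/mol: this step lies at the lower edge of that span. With the median of the class added, the barrier at M06-2X/def2-TZVP met the one at ωB97M-V/def2-TZVP within 1.1 kcal/mol in eight of ten or more of the counted steps; the same sum and allowance serve for a next step computed alike. Left as it stands, this step's 75.1 kcal/mol at M06-2X/def2-TZVP lies 4.7 kcal/mol from its barrier at ωB97M-V/def2-TZVP; the class's median added gives a sum of 71.5 kcal/mol, 1.1 kcal/mol away: within the allowance. This step belongs to the 302 steps counted.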